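`FC(F)(F)[C:3](=[CH2:9])[CH-:2][N+:1]#[C:6]C1OCCO1`

The one bond that has to be made is C6-C9, and no bond has to be broken. The step as drawn is `FC(F)(F)[C:3](=[CH2:9])[CH-:2][N+:1]#[C:6]C1OCCO1>>FC(F)(F)[C:3]1=[CH:2][N:1]=[C:6](C2OCCO2)[CH2:9]1`. The atoms C9, C3, C2, N1 and C6 form an open chain in that order. C3 carries the trifluoromethyl group and is joined by a double bond to the methylene end C9. C3 is also bonded to C2, a carbon with one hydrogen and a formal negative charge. C2 is bonded to N1, which bears the formal positive charge and a triple bond to C6. C6 carries a five-membered ring with two oxygen atoms, attached through the ring carbon between those oxygens, and this ring is drawn alike on both sides of the reaction. Joining the two ends of the chain, C6 and C9, closes a ring. The product carries a new five-membered ring with one nitrogen atom in it, and it is drawn with neither formal charge. In the product C9 is a methylene group between C3 and C6. In the drawing C3-C9 drops to a single bond, C2-C3 rises to a double bond, C6-N1 goes from a triple to a double bond, and C2-N1 is drawn single on both sides.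

The step drawn here, read from left to right, is a 1,5-electrocyclisation of a C-vinyl nitrile ylide.

What the drawing leaves open is the energy profile of this ring closure and the position of its transition state. In what comes, energies are given in electronic energy at B3LYP-D3(BJ)/def2-SVP in the gas phase and a barrier is counted from the minimum at the reactant end of the path, unless something else is named. Likewise, bond orders are Wiberg bond orders in the IAO basis and charges are IAO charges. On the path, C6 and C9 are the atoms to look at. Once 1% of the stretch of the path in which the bonds change lies behind, the electronic energy at B3LYP-D3(BJ)/def2-SVP in the gas phase has come to 9.9 kcal/mol above the minimum at the reactant end of the path; C6-C9 measures 2.74 Å (bond order 0.15). Where on the path does the transition state lie? 30% of the stretch of the path in which the bonds change lies before the transition state. How high does it stand? The calculation finds a 12.9 kcal/mol barrier in electronic energy above the minimum at the reactant end of the path at B3LYP-D3(BJ)/def2-SVP in the gas phase. Beside it stands a 10.8 kcal/mol barrier in electronic energy above the minimum at the reactant end of the path at ωB97M-V/def2-TZVP//B3LYP-D3(BJ)/def2-SVP in the gas phase. How far has the bond change come at the transition state? Judged by how far the bond change has come at the transition state, 24% (under 40% early, over 60% late), the transition state is early; the per cent of the stretch says where it lies on the way, which is another measure. Along the path the bonds change in one stage. At which point of the stretch has C6-C9 come to the middle of its change? C6-C9 has made half of its change by 49% of the stretch of the path in which the bonds change. For C6 and C9, once 49% of the stretch of the path in which the bonds change lies behind, the electronic energy at B3LYP-D3(BJ)/def2-SVP in the gas phase has come to 9.2 kcal/mol above the minimum at the reactant end of the path; C6-C9 measures 2.21 Å (bond order 0.55). At 49% of that stretch the path is not yet at its end: the energy there lies 51.7 kcal/mol above the minimum at the product end of the path. For the whole step the calculation gives a -42.5 kcal/mol reaction energy in electronic energy between the minima at the two ends of the path at B3LYP-D3(BJ)/def2-SVP in the gas phase. With the geometries unchanged, a better level, ωB97M-V/def2-TZVP, gives this step a reaction energy of -51.1 kcal/mol.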